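I start with the drawing. `c1(cc(NC(=O)c2occc2)cc(NC(C)=O)c1)C(=O)N(c1[c:7]c(C(=O)C)ccc1OCC)C[CH:3]=[CH2:2]>>O=C(C)c1ccc(OCC)c2N(C[CH:3][CH2:2][c:7]21)C(=O)c1cc(NC(=O)C)cc(c1)NC(c1occc1)=O` C7 is the radical carbon of the aryl ring. One ring neighbour of C7 carries the acetyl group. The other ring neighbour carries the amide nitrogen. That nitrogen bears the allyl group, with C3 as the inner alkene carbon and C2 as the methylene end. The nitrogen also bears the amide carbonyl, which links to a second aryl ring. The ethoxy group sits on the ring carbon next to the nitrogen-bearing one.

What has to change? C2-C7 forms. C2-C3 turns into a single bond. In the product the radical sits on C3. The drawing shows an attack of an aryl radical on an allyl group that closes a six-membered ring.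

What would one expect from these structures? The forecaster reasoned that an aryl radical would be very reactive. It expected a long forming bond at an early transition state. The forecaster thought the tether would add a penalty and compress that bond slightly. It reasoned that the allyl arm would have to rotate to bring C2 near C7. It assumed that freezing the arm would cost entropy and add to the free energy barrier.

Now the transition state. How long is the forming bond? The computation shows C2-C7 at 2.31 Å in the transition state. The guess of 2.32 Å for C2-C7 is 0.01 Å longer than the calculated value.

I turn to the alkene bond. I read C2-C3 measuring 1.32 Å at the start of the path, C2-C3 measuring 1.35 Å in the transition state and C2-C3 measuring 1.49 Å at the path's product end. The new bond comes to C2-C7 measuring 1.52 Å at the end of the path.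

How high does the barrier lie? The zero is the minimum on the reactant side, with gas-phase free energy (low modes treated after Grimme, at 298 K and 1 atm). A neural network potential named OrbMol v2 supplied energies and coordinates. I commit to the computed value, a barrier of 6.2 kcal/mol. The blind forecast of 8.0 kcal/mol for the barrier lies 1.8 kcal/mol over the calculated value. The path began from one starting conformer.

Where does the step finish? I write down a -32.0 kcal/mol reaction energy from one end of the path to the other. The potential approximates ωB97M-V/def2-TZVPD.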